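What can be read off the drawing before any energy is asked for? In `CC(C)O[C@@H:6]([O:3][CH:5]=[CH2:4])[CH:9]=[CH2:7]` the carbon C6 bears an isopropoxy group, the vinyloxy oxygen O3 and the vinyl group that begins at C9. O3 is joined to C5, which is doubly bonded to the methylene end C4. C9 is doubly bonded to the methylene end C7. In the product `CC(C)O/[CH:6]=[CH:9]\[CH2:7][CH2:4][CH:5]=[O:3]` the two methylene ends are joined and C5 belongs to an aldehyde. The bond C4-C7 forms and O3-C6 breaks. C5-O3 rises to a double bond, and C6-C9 rises to a double bond. C4-C5 drops to a single bond, and C9-C7 drops to a single bond. The reacting atoms form a ring of six atoms at the transition state, and its shape is a boat.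

How high would one put the barrier from this alone? The forecaster reasoned that the alkoxy oxygen on C6 would stabilise positive character developing there as the carbon-oxygen bond opens. That should bring the barrier down compared with an unsubstituted parent. The forecaster argued that the boat shape should cost energy against a chair. For the reaction energy, the forecaster expected the new carbonyl group and the new carbon-carbon bond to pay for what is given up. It reasoned that the reactant's mixed acetal stabilisation and the cis geometry of the product enol ether would take back part of that gain.

Which convention must be fixed before a number means anything? A short answer: unless something else is named, an energy here is an electronic energy at ωB97M-V/def2-TZVP on geometries from B3LYP-D3(BJ)/def2-SVP in the gas phase, and a barrier is counted from the reactant at its lowest located minimum. For this rearrangement the calculation gives a 31.4 kcal/mol barrier in electronic energy above the reactant at its lowest located minimum at ωB97M-V/def2-TZVP//B3LYP-D3(BJ)/def2-SVP in the gas phase. The blind forecast of 28.5 kcal/mol for the barrier in electronic energy above the reactant at its lowest located minimum at ωB97M-V/def2-TZVP//B3LYP-D3(BJ)/def2-SVP in the gas phase was 2.9 kcal/mol too low. Across the whole step there is a -16.0 kcal/mol reaction energy in electronic energy between the separate, relaxed molecules of the two sides at ωB97M-V/def2-TZVP//B3LYP-D3(BJ)/def2-SVP in the gas phase. On that energy balance, the blind forecast of -15.0 kcal/mol for the reaction energy in electronic energy between the separate, relaxed molecules of the two sides at ωB97M-V/def2-TZVP//B3LYP-D3(BJ)/def2-SVP in the gas phase was 1.0 kcal/mol too high, which counts as a hit.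

From where is the climb counted? Taking the other starting point, one finds a 31.4 kcal/mol barrier in electronic energy above the minimum at the reactant end of the path at ωB97M-V/def2-TZVP//B3LYP-D3(BJ)/def2-SVP in the gas phase.

What do other levels say of the same saddle point? Side by side, on the geometries optimised at B3LYP-D3(BJ)/def2-SVP, the saddle point's and those of the minima on both sides, the barrier in electronic energy above the reactant at its lowest located minimum in the gas phase comes to 24.4 kcal/mol at B3LYP-D3(BJ)/def2-SVP, 22.5 kcal/mol at B3LYP-D3(BJ)/def2-TZVP, 34.3 kcal/mol at M06-2X/6-31G(d) and 31.4 kcal/mol at ωB97M-V/def2-TZVP. Against the geometry's own level, set against B3LYP-D3(BJ)/def2-SVP, B3LYP-D3(BJ)/def2-TZVP//B3LYP-D3(BJ)/def2-SVP lowers the barrier, counted from the reactant at its lowest located minimum, by 1.9 kcal/mol, both in electronic energy in the gas phase. In the other direction, set against B3LYP-D3(BJ)/def2-SVP, M06-2X/6-31G(d)//B3LYP-D3(BJ)/def2-SVP raises the barrier, counted from the reactant at its lowest located minimum, by 9.9 kcal/mol, both in electronic energy in the gas phase.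

What does a surrounding medium do? Going from the gas phase to a conductor-like polarizable continuum model of toluene at B3LYP-D3(BJ)/def2-SVP, in electronic energy, moves the barrier, counted from the reactant at its lowest located minimum, by 0.9 kcal/mol, which counts as about the same. Going from the gas phase to a conductor-like polarizable continuum model of acetonitrile at B3LYP-D3(BJ)/def2-SVP, in electronic energy, lowers the barrier, counted from the reactant at its lowest located minimum, by 1.6 kcal/mol. Going from the gas phase to the SMD (solvation model based on density) continuum model of acetonitrile at B3LYP-D3(BJ)/def2-SVP, in electronic energy, lowers the barrier, counted from the reactant at its lowest located minimum, by 1.7 kcal/mol.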